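How high is the climb for this step, and how far has each moving hydrogen got at the saddle point? Start from the drawing: `COC(=O)c1cn[nH:2][c:8](=[O:3])c1.[OH2:5]>>COC(=O)c1cn[n:2][c:8]([OH:3])c1.[OH2:5]`. The step drawn here, read from left to right, is a tautomerisation by a 1,3-proton shift over one relay molecule. Partner A is `COC(=O)c1cn[nH:2][c:8](=[O:3])c1`, which bears N2, O3, H2 and C8, and partner B is `[OH2:5]`, which bears H5 and O5.

Partner A is a six-membered ring with an ester group on one ring carbon. One ring carbon separates that position from C8. C8 carries O3 and is bonded to N2, which holds H2. Reading across the arrow, H2 goes from N2 to O5, and H5 goes from O5 to O3. Two bonds form, H2-O5 and O3-H5. Two break, H2-N2 and O5-H5. C8-O3 drops to a single bond.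

Open questions for later me: does the path stop anywhere on the way, and which bonds move as pairs? The path runs in one stage. Along the path H2-O5 and H2-N2 change together, and along the path O3-H5 and O5-H5 change together.

Next, the geometry of the saddle point. The optimised structure has H2-O5 at 1.14 Å and O3-H5 at 1.32 Å and H2-N2 at 1.41 Å and O5-H5 at 1.14 Å at the transition state. For comparison, the reactant end of the path has H2-N2 measuring 1.03 Å at the reactant end of the path and O5-H5 measuring 0.98 Å.

Bond orders are Wiberg bond orders in the IAO basis and charges are IAO charges, at B3LYP-D3(BJ)/ma-def2-SVP (with p functions on hydrogen). How far has each bond come? For the hydrogen H2, H2-O5 has made 63% of its change in bond order at the transition state, and H2-N2 has made 62% of its change in bond order. For the hydrogen H5, O3-H5 has made 42% of its change in bond order, and O5-H5 has made 42% of its change in bond order. Comparing the two bonds that break, at the transition state, H2-N2 is further along than O5-H5. What about the carbon-oxygen bond? The saddle point has a C8-O3 bond order of 1.32 at the transition state. Where does all this put the saddle point between the two ends? The four forming and breaking bonds have made 52% of their change in bond order on average. The transition state is central, with a synchronicity of 0.87 at the transition state.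

Which partner gives electrons? Partner B has given up 0.11 e of charge at the transition state, and partner A has taken up 0.11 e of charge at the transition state. The oxygen in the middle of the relay shows a charge of -0.76 e on O5 at the reactant end of the path and a charge of -0.62 e on O5 at the transition state. On the orbital side, the gap from the HOMO of partner A to the LUMO of partner B at B3LYP-D3(BJ)/ma-def2-SVP (with p functions on hydrogen), 8.5 eV, is larger than the gap from the HOMO of partner B to the LUMO of partner A at B3LYP-D3(BJ)/ma-def2-SVP (with p functions on hydrogen), 6.0 eV.

Now the energies. Barriers are counted from the complex of the two partners; unless something else is named they are given in electronic energy, in a conductor-like polarizable continuum model of water, at ωB97M-V/def2-TZVP//B3LYP-D3(BJ)/ma-def2-SVP (with p functions on hydrogen); the geometries were optimised in that medium too. What does it cost to bend each partner into shape? The electronic distortion energy of partner A at B3LYP-D3(BJ)/ma-def2-SVP (with p functions on hydrogen) in a conductor-like polarizable continuum model of water, 42.2 kcal/mol, is larger than that of partner B, 13.1 kcal/mol. On the other side of the ledger stands an electronic interaction energy of -42.6 kcal/mol between the two distorted partners at the transition state at B3LYP-D3(BJ)/ma-def2-SVP (with p functions on hydrogen) in a conductor-like polarizable continuum model of water.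

Back to the opening question: how high is the climb? The calculation gives an 18.8 kcal/mol barrier in electronic energy above the complex of the two partners at ωB97M-V/def2-TZVP//B3LYP-D3(BJ)/ma-def2-SVP (with p functions on hydrogen) in a conductor-like polarizable continuum model of water. And where does the step end? It finishes with a reaction energy of 6.0 kcal/mol in electronic energy between the minima at the two ends of the path at ωB97M-V/def2-TZVP//B3LYP-D3(BJ)/ma-def2-SVP (with p functions on hydrogen) in a conductor-like polarizable continuum model of water.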